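`C[NH:6][C:1](=O)C[CH:7](N)[CH:8]=O`

The bonds that change in this step lie in a ring of four reacting atoms at the saddle point: C1, N6, C8 and C7. The reactant `C[NH:6][C:1](=O)C[CH:7](N)[CH:8]=O` carries a methylamide group at one end of its chain and an aldehyde group at the other. N6 is bonded to the amide carbon C1, and C7, which bears the free amino group, is bonded to the aldehyde carbon C8. One methylene group lies between C1 and C7.

The drawn structures fix what has to happen. N6-C1 breaks and C7-C8 breaks, while C7-C1 forms and N6-C8 forms. The two pairs of atoms exchange partners, which is the whole of the reaction `C[NH:6][C:1](=O)C[CH:7](N)[CH:8]=O>>N[CH:7]1C[C:1]1=O.C[NH:6][CH:8]=O`. With C7 joined to C1 across the methylene group, a ring of three carbon atoms closes, and the product is `NC1CC1=O`, a cyclopropanone that keeps the amino group. The methylamino group, now attached to the former aldehyde carbon, leaves as the formamide `CNC=O`. Two bonds break and two bonds form, and one molecule becomes two.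

For a review of this case the matter of interest is what the step costs and how the answer depends on the method used to evaluate it. The saddle point and the minima on both sides were optimised once, and the other methods were applied as single points to those structures. The convention must be fixed at this stage: the level is B3LYP-D3(BJ)/def2-SVP in the gas phase and the energies are given in electronic energy, unless something else is named; a barrier is counted from the minimum at the reactant end of the path.

How far does the barrier differ when the energy is evaluated elsewhere? What does the dispersion term contribute at the level of the geometry itself? The second question has a direct answer: at B3LYP-D3(BJ)/def2-SVP, in electronic energy, the D3(BJ) dispersion term lowers the barrier, counted from the minimum at the reactant end of the path, by 1.6 kcal/mol. Turning next to the two levels with the triple-zeta basis set, going from B3LYP-D3(BJ)/def2-SVP to M06-2X/def2-TZVP//B3LYP-D3(BJ)/def2-SVP, in electronic energy in the gas phase, lowers the barrier, counted from the minimum at the reactant end of the path, by 2.0 kcal/mol. For the remaining one, going from B3LYP-D3(BJ)/def2-SVP to ωB97M-V/def2-TZVP//B3LYP-D3(BJ)/def2-SVP, in electronic energy in the gas phase, moves the barrier, counted from the minimum at the reactant end of the path, by 0.6 kcal/mol, which counts as about the same.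

With the shifts stated, how high is the barrier itself in each case? In the calculation, keeping the structures of the saddle point and of the minima on both sides as B3LYP-D3(BJ)/def2-SVP gave them, the barrier in electronic energy above the minimum at the reactant end of the path in the gas phase is 74.7 kcal/mol at B3LYP-D3(BJ)/def2-SVP, 76.3 kcal/mol at B3LYP/def2-SVP, 72.7 kcal/mol at M06-2X/def2-TZVP and 75.3 kcal/mol at ωB97M-V/def2-TZVP.

There remains the question of where the two products lie relative to the reactant. At the level of the optimisation the calculation finds a reaction energy of 36.8 kcal/mol in electronic energy between the minima at the two ends of the path at B3LYP-D3(BJ)/def2-SVP in the gas phase. Leaving out the dispersion term yields a reaction energy of 35.0 kcal/mol in electronic energy between the minima at the two ends of the path at B3LYP/def2-SVP//B3LYP-D3(BJ)/def2-SVP in the gas phase. The next single point comes out as a reaction energy of 36.8 kcal/mol in electronic energy between the minima at the two ends of the path at M06-2X/def2-TZVP//B3LYP-D3(BJ)/def2-SVP in the gas phase. The series closes with a reaction energy of 38.0 kcal/mol in electronic energy between the minima at the two ends of the path at ωB97M-V/def2-TZVP//B3LYP-D3(BJ)/def2-SVP in the gas phase.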